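`C[C:2](=[O:3])[C@@H:1](CC#N)[Si:7](C)(C)C`

The bonds to be made and broken, Si7-O3 and Si7-C1, stand in the reaction as drawn: `C[C:2](=[O:3])[C@@H:1](CC#N)[Si:7](C)(C)C>>C/[C:2]([O:3][Si:7](C)(C)C)=[CH:1]/CC#N`. As drawn, from left to right, this step is a 1,3-shift of a silyl group from carbon to oxygen.

The reactant is an open-chain ketone. Its carbonyl carbon, C2, bears a methyl group, a double bond to O3 and a single bond to C1. C1 is a stereocentre as drawn, and its four neighbours are a hydrogen, a cyanomethyl group, C2 and the silicon atom Si7. Si7 belongs to a trimethylsilyl group, with three methyl groups and C1 as its neighbours. O3 is bonded to C2 alone. C1 and O3 both stand on C2, and the chain Si7, C1, C2, O3 places the silicon atom three bonds from the oxygen atom in the reactant.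

One bond forms and one breaks: Si7-O3 forms and Si7-C1 breaks. The silyl group keeps its three methyl groups and stays within the same molecule. C1-C2 rises to a double bond and C2-O3 drops to a single bond. The cyanomethyl group and the methyl group on C2 are the same on both sides of the arrow.

The product is a silyl enol ether, with a new silicon-oxygen bond and a new carbon-carbon double bond. C1 now bears a hydrogen and the cyanomethyl group, C2 bears the methyl group and O3, and O3 bears the silyl group. The stereocentre at C1 is gone. The double bond as drawn has the methyl group and the cyanomethyl group on opposite sides.

B3LYP-D3(BJ)/def2-SVP, gas phase, for energies, geometries and harmonic frequencies alike; in this class one molecule passes through the saddle point, and both barriers count from the reactant at its lowest located minimum. Added here is the change in zero-point energy, the energy that a molecule's vibrations keep even at absolute zero. In electronic energy 38.7 kcal/mol, with zero-point energy 37.5 kcal/mol: this reaction's correction comes to -1.2 kcal/mol. Four in five of 135 counted reactions of the class show a correction from -1.2 kcal/mol to -0.8 kcal/mol, median -1.0 kcal/mol. What to try on a further reaction of the class: take off 1.0 kcal/mol, allow a margin of 0.2 kcal/mol; at least four cases in five stayed inside that. Here: 37.7 kcal/mol with the median correction, 37.5 kcal/mol by the calculation: 0.2 kcal/mol apart, inside the margin.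

How often such an estimate holds was counted on some computed cases of the class; for further cases it may hold less often.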